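One starting structure, two paths out of it. The structure is `c1ccc([CH2:1][C:2][Cl:8])nc1`, and both paths begin there. I read it atom by atom. The ring has six members, and one of them is nitrogen. C1 is bonded to the ring carbon next to that nitrogen. C1 holds two hydrogens, and H1 is one of them. C2 is bonded to C1 and to Cl8, and it carries no hydrogen. Those two neighbours are all that C2 has.

Now the two paths as drawn. One is `c1ccc([CH2:1][C:2][Cl:8])nc1>>c1ccc(/[CH:1]=[CH:2]\[Cl:8])nc1`. The other is `Cl[C:2][CH2:1]c1ccccn1>>Cl/[CH:2]=[CH:1]/c1ccccn1`. I compare the bonds. They are alike on both paths: H1-C2 forms and H1-C1 breaks. C1-C2 rises to a double bond. One hydrogen moves between neighbouring carbons, and nothing joins or leaves the molecule.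

The bonds do not separate the paths. The name of the product does. Here `Cl/C=C\c1ccccn1` is the Z-alkene: the chlorine and the ring share one side of the new double bond. And `Cl/C=C/c1ccccn1` is the E-alkene: the chlorine and the ring stand on opposite sides. I call the paths by those names from here on.

Three questions are open. Where does H1 stand at each saddle point? How high is each barrier? What separates the two transition states, once the barriers are known?

I take the Z-alkene path. H1 travels from C1 to C2, and the saddle point is where I look. That structure shows H1-C2 at 1.39 Å and H1-C1 at 1.26 Å at the Z-alkene transition state. I note both lengths and move on.

Now the E-alkene path, with the same atoms in the same roles. Its saddle point has H1-C2 at 1.34 Å and H1-C1 at 1.29 Å at the E-alkene transition state. Two geometries are in hand.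

Next come the energies. What follows is electronic energy at ωB97M-V/def2-TZVP on geometries from B3LYP-D3(BJ)/def2-SVP in the gas phase, with each barrier counted from the reactant at its lowest located minimum, wherever nothing else is named. I set the two paths side by side. Across the fork, from the Z-alkene path to the E-alkene path the barrier in electronic energy above the reactant at its lowest located minimum at ωB97M-V/def2-TZVP//B3LYP-D3(BJ)/def2-SVP in the gas phase goes down by 1.7 kcal/mol, from 10.7 kcal/mol to 9.0 kcal/mol. In the calculation, the E-alkene path is favoured over the Z-alkene path, of the paths computed.

Now the third question. I go back to the hydrogen and its new partner on each path. H1-C2 at the Z-alkene transition state, 1.39 Å, is longer than that bond at the E-alkene transition state, 1.34 Å. I keep that as a plain fact of geometry.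

Next I need one definition. By bond order is meant the Wiberg bond order in the IAO basis, at B3LYP-D3(BJ)/def2-SVP. On the progress of the bonds at the saddle points, the two paths are about the same in the mean share of their change in bond order that the two forming and breaking bonds have made and the synchronicity, all at the transition state. I leave that question there.

Now the product end of each path. The two alkenes carry the same atoms and differ in the arrangement around C1-C2. The reaction energy in electronic energy between the reactant and the product, each at its lowest located minimum at ωB97M-V/def2-TZVP//B3LYP-D3(BJ)/def2-SVP in the gas phase on the Z-alkene path, -58.9 kcal/mol, is higher than that on the E-alkene path, -60.6 kcal/mol.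

One check remains on the two barriers, at the level behind the geometries. The barrier in electronic energy above the reactant at its lowest located minimum at B3LYP-D3(BJ)/def2-SVP in the gas phase on the Z-alkene path, 9.8 kcal/mol, and that on the E-alkene path, 8.8 kcal/mol, are about the same.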